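`Clc1cccc([C:1]#[N+:3][O-:8])c1.C[C:9]#[C:4]Br>>C[c:9]1[o:8][n:3][c:1](-c2cccc(Cl)c2)[c:4]1Br` and `CC[C:1]#[N+:3][O-:8].C[C:9]#[C:4]Br>>CC[c:1]1[n:3][o:8][c:9](C)[c:4]1Br`.

One class holds both reactions shown: taken from left to right as drawn, either one is a 1,3-dipolar cycloaddition of a nitrile oxide to an alkyne.

A single group separates the two reactions: the 3-chlorophenyl member carries a 3-chlorophenyl group on C1 where the ethyl member carries an ethyl group. On the left-hand side of each stands a nitrile oxide, its chain of C1, N3 and O8 bearing a positive formal charge on N3 and a negative one on O8, beside the same alkyne, with bromine on C4 and a methyl group on C9. On the right-hand side of each stands one molecule without formal charges, in which C1, N3, O8, C9 and C4 make up a five-membered ring. The right-hand side has two bonds that the left-hand side lacks: C1-C4 and O8-C9 are new bonds. The triple bonds C1-N3 and C4-C9 of the left-hand side are gone; both atom pairs stay joined, as bonds of the ring. The changed group sits directly on C1, an atom whose bonds change, on both sides: on the left it is attached to the nitrile oxide carbon, on the right to the ring carbon bonded to N3 and C4. In the 3-chlorophenyl member the chlorine stands further off, on the phenyl ring, meta to the carbon joined to C1; in the ethyl member a methylene carbon is joined to C1.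

What is compared throughout is the electronic reaction energy in the gas phase; at neither level is a structure relaxed again: reactants and products stand as optimised at B3LYP-D3(BJ)/def2-SVP; both reaction energies are defined alike: the difference between the separate, relaxed molecules of the two sides, with the left-hand side subtracted; reaction energies are ranked with their signs, the more negative being the lower, and not ranked at 1.0 kcal/mol or less apart.

For the reaction energy at B3LYP-D3(BJ)/def2-SVP the calculation returns -83.5 kcal/mol for the 3-chlorophenyl member and -85.2 kcal/mol for the ethyl member; the two differ by 1.7 kcal/mol, with the ethyl member the lower.

Taken at ωB97M-V/def2-TZVP, the reaction energy is -87.9 kcal/mol in the 3-chlorophenyl member's case and -88.7 kcal/mol in the ethyl member's, 0.8 kcal/mol from each other: no lower member is named.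

The ethyl member's reaction energy less the 3-chlorophenyl member's equals the energy of an exchange on paper, in which the ethyl member's reaction runs forwards and the 3-chlorophenyl member's backwards.

As the level changes, the 3-chlorophenyl member's reaction energy shifts by -4.4 kcal/mol, the ethyl member's by -3.5 kcal/mol; the difference between the two changes by 0.9 kcal/mol, from -1.7 kcal/mol to -0.8 kcal/mol.

From 172 reactions of this class 245 pairs were formed and counted: the median sizes are 3.2 kcal/mol for the shift of a reaction energy and 0.5 kcal/mol for the change of a difference; in eight pairs out of ten the change stays at 1.1 kcal/mol or less; a lower member can be named at B3LYP-D3(BJ)/def2-SVP in 156 pairs: at ωB97M-V/def2-TZVP the same member is lower in 135, the other in none, and the call is too close in 21; this pair was itself counted for the class.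

On a further pair from this class, no correction is applied: the difference at B3LYP-D3(BJ)/def2-SVP is taken over at ωB97M-V/def2-TZVP, and eight times out of ten that misses by 1.1 kcal/mol or less; in 135 of the 156 ranked pairs the lower member stays the same; one reaction energy alone shifts by 3.2 kcal/mol in the median, at least double the 0.5 kcal/mol of a difference; the 1.1 kcal/mol reflects how the differences scatter, not how accurate either level is.

For this pair the rule is off by 0.9 kcal/mol, a miss within the 1.1 kcal/mol that covers eight pairs in ten; the ethyl member lies lower at B3LYP-D3(BJ)/def2-SVP, while at ωB97M-V/def2-TZVP no lower member can be named.

How often such an estimate holds was counted on some computed cases of the class; for further cases it may hold less often.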